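Two bonds have to be made in `C[CH:4]=[N+:9]=[N-:7].C/[CH:1]=[N:6]/c1ccc(F)cc1>>C[C@H:4]1[N:9]=[N:7][N:6](c2ccc(F)cc2)[C@H:1]1C`: C4-C1 and N7-N6. No bond is lost outright, but C4-N9 drops to a single bond and C1-N6 drops to a single bond. As drawn, from left to right, this step is a 1,3-dipolar cycloaddition of a diazo compound to an imine. Partner A is `C[CH:4]=[N+:9]=[N-:7]`, which bears C4, N7 and N9, and partner B is `C/[CH:1]=[N:6]/c1ccc(F)cc1`, which bears C1 and N6. What stands on the reacting atoms? C4 and C1 each carry a methyl group and a hydrogen, and N6 carries a fluorophenyl ring. The product holds a ring of five atoms.

The drawing leaves questions open. Does the path stop at an intermediate between the two new bonds? Which of them has come further at the saddle point? Which partner gives electrons? What does each partner pay in distortion?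

Start with the path itself: the path runs in one stage. Next comes the saddle point, where the reacting atoms form a ring of five atoms. How close are the atoms of each new bond? The optimised structure has 2.04 Å for C4-C1 and 2.36 Å for N7-N6 at the transition state. For scale, there is also a C4-C1 distance of 1.55 Å at the product end of the path, next to an N7-N6 distance of 1.36 Å.

A second measure is needed beside distance. Here, by bond order is meant the Wiberg bond order in the IAO basis, by charge the IAO charge, at B3LYP-D3(BJ)/def2-SVP. The calculation has C4-C1 with a bond order of 0.47 at the transition state, beside N7-N6 with a bond order of 0.23. How far has each of them come? C4-C1 has made 49% of its change in bond order, and N7-N6 has made 20% of its change in bond order. Along the path N7-N6 lags behind C4-C1. What of C4-N9, C1-N6 and N9-N7? The saddle point holds C4-N9 with a bond order of 1.16 at the transition state, C1-N6 with a bond order of 1.45 and N9-N7 with a bond order of 2.37. Where between the two ends does that place the structure? The two forming bonds have made 34% of their change in bond order on average, and the transition state is early.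

Which partner gives electrons? Partner A has given up 0.20 e of charge at the transition state, and partner B has taken up 0.20 e of charge at the transition state. How do the frontier orbitals compare? The gap from the HOMO of partner A to the LUMO of partner B at B3LYP-D3(BJ)/def2-SVP, 4.7 eV, is smaller than the gap from the HOMO of partner B to the LUMO of partner A at B3LYP-D3(BJ)/def2-SVP, 5.0 eV.

How high is the climb to this point? Energies are given in free energy (harmonic, 1 M) at ωB97M-V/def2-TZVP//B3LYP-D3(BJ)/def2-SVP in the gas phase, unless something else is named, and a barrier is counted from the complex of the two partners. The calculation gives a 24.5 kcal/mol barrier in free energy (harmonic, 1 M) above the complex of the two partners at ωB97M-V/def2-TZVP//B3LYP-D3(BJ)/def2-SVP in the gas phase. What does it cost to bend each partner into shape? The electronic distortion energy of partner A at B3LYP-D3(BJ)/def2-SVP in the gas phase, 20.1 kcal/mol, is larger than that of partner B, 12.2 kcal/mol. And what comes back from the contact of the two? The 20.1 kcal/mol of electronic energy to distort partner A, the 12.2 kcal/mol of electronic energy to distort partner B and the electronic interaction energy of -20.0 kcal/mol between them add up to the barrier of 12.3 kcal/mol in electronic energy above the separated molecules at B3LYP-D3(BJ)/def2-SVP in the gas phase. Where does the step end? The path closes with a reaction energy of -16.0 kcal/mol in free energy (harmonic, 1 M) between the minima at the two ends of the path at ωB97M-V/def2-TZVP//B3LYP-D3(BJ)/def2-SVP in the gas phase.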